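`[Cu:4]<-1(<-[CH2:2]=[CH:5]1Cc1cc(ccc1OC)/C=C/C(/C=C/c1cccc(Cl)c1Cl)=O)(<-[P:1](C(C)C)(C(C)C)C(C)C)[B:3]1OC(C)(C)C(C)(C)O1`

The organic partner is a terminal alkene, held side-on by Cu4 through C2 and C5. C2 is its bare end carbon, while C5 carries a methylene leading to a methoxy-substituted benzene ring, whose far substituent is a dienone capped by a dichlorophenyl group. The step is drawn here: `[Cu:4]<-1(<-[CH2:2]=[CH:5]1Cc1cc(ccc1OC)/C=C/C(/C=C/c1cccc(Cl)c1Cl)=O)(<-[P:1](C(C)C)(C(C)C)C(C)C)[B:3]1OC(C)(C)C(C)(C)O1>>[Cu:4](<-[P:1](C(C)C)(C(C)C)C(C)C)[C@@H:5](Cc1cc(ccc1OC)/C=C/C(=O)/C=C/c1c(c(Cl)ccc1)Cl)[CH2:2][B:3]1OC(C)(C(O1)(C)C)C`

Reading the metal first, Cu4 carries this alkene and B3, the boron of a pinacol boryl ring. At the start Cu4 carries triisopropylphosphine. What happens here is the shift of a boryl group from copper to the end carbon of a bound alkene. By the drawing, C2-B3 forms while Cu4-B3 and Cu4-C2 break. The neural network potential OrbMol v2 yielded both geometries and energies; OrbMol v2 was fitted to ωB97M-V/def2-TZVPD, and a small network trained at that level on similar steps corrected both geometries and energies. The direction of addition was fixed by the drawing and not found by the calculation, and the direction that puts Cu4 on C2 is not part of this account. No other reactive group of the molecule was tried.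

The forecaster saw the drawing, the kind of step, the method and a note on the starting form, but no number. The forecaster judged the boryl group a strong donor that made copper electron-rich, while boron kept an empty orbital, only partly filled by its ring oxygens, ready to accept electrons from the terminal carbon C2. It reasoned that B3 would migrate onto the unhindered C2 as copper slid onto the substituted C5. It judged that the chain on C5, lacking conjugation to the alkene, neither activated the alkene nor stabilised the forming bond to copper, and it treated the remote dienone and aryl chlorides as spectators. It reasoned that the bulky phosphine crowded the site somewhat yet favoured the low coordination the step needed. For an unactivated alkene already held on the metal, it expected a moderate barrier and a fairly early saddle point, with Cu4-B3 stretched only a little. It also expected a large release of energy, as a strong carbon-boron bond replaced a weak copper-boron bond and a pi bond became a sigma bond.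

What is the barrier? Counting starts at the starting minimum, in gas-phase electronic energy. The step passes through a saddle point 11.4 kcal/mol above the start. One starting conformer lies behind the barrier. The guess of 11.0 kcal/mol for the barrier proved 0.4 kcal/mol too low.

How much energy does the step release? The second minimum sits 22.6 kcal/mol below the first. On the end minus the start the forecaster said -24.0 kcal/mol, which is 1.4 kcal/mol too low. The same profile gives 34.0 kcal/mol for the reverse step. The complex was computed as a singlet at all three points.

What do the contacts at copper do along the step? Before the step Cu4-B3 is 2.04 Å, at the transition state 2.07 Å. On Cu4-B3 in the transition state the forecaster offered 2.17 Å, which is 0.10 Å too long. Cu4-C2 passes from 2.11 Å before the step to 1.99 Å in the transition structure and to 2.99 Å after the step. At the transition state Cu4-C5 is 2.02 Å; it is 2.19 Å before the step and 1.96 Å after the step.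

What becomes of the alkene carbons and the phosphine? At the transition state C5-C2 measures 1.47 Å; it is 1.37 Å before the step and 1.56 Å after the step. Before the step Cu4-P1 is 2.28 Å, at the saddle point 2.18 Å, after the step 2.23 Å.

And what of the new bond to boron? C2-B3 is 1.56 Å after the step, and the saddle-point length of C2-B3 is left out, as the method fixes it less well.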